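A: In `C[Si-:5](C)[S@@H+:6]CC1CCC1>>C[SiH:5](C)[S:6]CC1CCC1`, the bonds to account for are Si5-H6, which forms, and S6-H6, which breaks.

B: What sits on those atoms?

A: On the left, Si5 carries two methyl groups and a formal negative charge, and S6 carries H6, a formal positive charge and a methylene joined to a carbon ring. On the right, both formal charges are gone and the former H6 stands on Si5.

B: How big is the ring in that side chain?

A: The ring in the side chain has four carbons. The step drawn here, read from left to right, is a shift of a hydrogen from sulfur to silicon in the Lewis adduct of a silylene with a single thiol molecule, the second half of the insertion into the S-H bond, computed in the gas phase.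

B: So one atom travels between two bonded neighbours. How high is the saddle point for that move, and what do we mean by the barrier? Does the number move when the kind of energy changes? Does it move with the level of theory?

A: We need a reference before any number. Fix it here: the setting, unless another is named: electronic energy, ωB97M-V/def2-TZVP//B3LYP-D3(BJ)/def2-SVP, the gas phase, with a barrier measured from the reactant at its lowest located minimum.

B: And the value in that setting?

A: The calculation gives a barrier of 14.2 kcal/mol at ωB97M-V/def2-TZVP//B3LYP-D3(BJ)/def2-SVP in the gas phase, in electronic energy, above the reactant at its lowest located minimum.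

B: That is the bare electronic energy. Now add the zero-point energy.

A: Then the step carries a barrier of 12.0 kcal/mol at ωB97M-V/def2-TZVP//B3LYP-D3(BJ)/def2-SVP in the gas phase, in electronic energy with zero-point energy, above the reactant at its lowest located minimum.

B: And the enthalpy of activation, what exactly is that quantity?

A: The enthalpy of activation is the enthalpy of the saddle point minus the enthalpy of the reactant, the heat content at constant pressure. For this step we have a barrier of 11.9 kcal/mol at ωB97M-V/def2-TZVP//B3LYP-D3(BJ)/def2-SVP in the gas phase, in enthalpy, above the reactant at its lowest located minimum.

B: And free energy?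

A: That comes to a barrier of 11.1 kcal/mol at ωB97M-V/def2-TZVP//B3LYP-D3(BJ)/def2-SVP in the gas phase, in free energy (harmonic, 1 atm), above the reactant at its lowest located minimum.

B: Now treat the low modes another way.

A: The step then shows a barrier of 11.6 kcal/mol at ωB97M-V/def2-TZVP//B3LYP-D3(BJ)/def2-SVP in the gas phase, in free energy (low modes after Grimme, 1 atm), above the reactant at its lowest located minimum.

B: And the other standard state?

A: The harmonic value becomes a barrier of 11.1 kcal/mol at ωB97M-V/def2-TZVP//B3LYP-D3(BJ)/def2-SVP in the gas phase, in free energy (harmonic, 1 M), above the reactant at its lowest located minimum. The value with treated low modes becomes a barrier of 11.6 kcal/mol at ωB97M-V/def2-TZVP//B3LYP-D3(BJ)/def2-SVP in the gas phase, in free energy (low modes after Grimme, 1 M), above the reactant at its lowest located minimum.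

B: Go back to the electronic energy and keep the geometries. What do other levels of theory give?

A: Level after level on the same structures (the saddle point and the minima on both sides, from B3LYP-D3(BJ)/def2-SVP), the barrier in electronic energy above the reactant at its lowest located minimum in the gas phase reads 11.0 kcal/mol at B3LYP-D3(BJ)/def2-SVP, 10.0 kcal/mol at PBE0-D3(BJ)/def2-SVP, 12.8 kcal/mol at ωB97X-D/6-311+G(d,p), 12.7 kcal/mol at ωB97X-D/def2-TZVP and 14.2 kcal/mol at ωB97M-V/def2-TZVP.

B: Against the level that produced the geometries, what does each shift come to?

A: Taking them one at a time, in electronic energy in the gas phase, the change from B3LYP-D3(BJ)/def2-SVP to PBE0-D3(BJ)/def2-SVP//B3LYP-D3(BJ)/def2-SVP moves the barrier, counted from the reactant at its lowest located minimum, by 1.0 kcal/mol: the two values count as about the same. Next, in electronic energy in the gas phase, the change from B3LYP-D3(BJ)/def2-SVP to ωB97X-D/6-311+G(d,p)//B3LYP-D3(BJ)/def2-SVP raises the barrier, counted from the reactant at its lowest located minimum, by 1.8 kcal/mol. And with the triple-zeta basis, in electronic energy in the gas phase, the change from B3LYP-D3(BJ)/def2-SVP to ωB97X-D/def2-TZVP//B3LYP-D3(BJ)/def2-SVP raises the barrier, counted from the reactant at its lowest located minimum, by 1.7 kcal/mol.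

B: Where does the step lead, once the former H6 stands on Si5?

A: The step has a -52.2 kcal/mol reaction energy at B3LYP-D3(BJ)/def2-SVP in the gas phase, in electronic energy, between the minima at the two ends of the path. It has a -54.7 kcal/mol reaction energy at ωB97M-V/def2-TZVP//B3LYP-D3(BJ)/def2-SVP in the gas phase, in electronic energy, between the minima at the two ends of the path.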